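`c1cc(/[CH:4]=[CH:5]/[CH2:8][O:7][C:9]#[N:2])ccn1`

Six atoms make up the ring in which the bonds change: N2, C9, O7, C8, C5 and C4, a ring that closes at the transition state between N2 and C4. The whole reaction, with labels on the reacting atoms, is `c1cc(/[CH:4]=[CH:5]/[CH2:8][O:7][C:9]#[N:2])ccn1>>c1cc([C@H:4]([N:2]=[C:9]=[O:7])[CH:5]=[CH2:8])ccn1`. The reactant is `N#COC/C=C/c1ccncc1`, labelled `c1cc(/[CH:4]=[CH:5]/[CH2:8][O:7][C:9]#[N:2])ccn1`. Its six-membered pyridine ring is attached to C4 through the ring carbon opposite the ring nitrogen. C4 carries one hydrogen and is doubly bonded to C5, which also carries one hydrogen; the pyridine ring and C8 are drawn trans across this double bond. C8 is a methylene carbon bonded to O7, and O7 links it to C9. C9 and the terminal atom N2 form a cyano group, joined by a triple bond.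

In this reaction, N2 swings onto the pyridine-bearing carbon: the N2-C4 bond forms and the O7-C8 bond breaks. The C5-C4 bond drops to a single bond and the C8-C5 bond rises to a double bond, so the alkene shifts along the chain. The C9-O7 bond rises to a double bond and the N2-C9 bond drops to a double bond.

The product, an isomer of the reactant, is `C=C[C@@H](N=C=O)c1ccncc1`, labelled `c1cc([C@H:4]([N:2]=[C:9]=[O:7])[CH:5]=[CH2:8])ccn1`. C4 keeps the pyridine ring and its hydrogen and now also bears N2 and C5, which makes it a stereocentre, drawn here as one enantiomer. N2, C9 and O7 form the isocyanate group, with C9 doubly bonded to both neighbours. C5 and C8 form a vinyl group, and C8 is its methylene end.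

A card of this reaction's class is counted over 46 reactions that we have computed ourselves, each with a path that joins its two ends; each is, as drawn, a [3,3]-sigmatropic rearrangement of an allylic cyanate or thiocyanate to an isocyanate or isothiocyanate; all of them vary in the (E) group on the end carbon of the allyl part of the cyanate. The level is ωB97M-V/def2-TZVP//B3LYP-D3(BJ)/def2-SVP in the gas phase, the energies are electronic, and a barrier counts from the minimum at the reactant end of the path. Eight of ten barriers of the card lie between 13.1 kcal/mol and 19.0 kcal/mol; the median is 18.0 kcal/mol. As an estimate for a member left out, the median of the others has a mean absolute error of 1.6 kcal/mol; for 76% of the members it lies within two kcal/mol. Made without this reaction, the estimate is 18.0 kcal/mol. The barrier from the calculation itself is 19.0 kcal/mol. That lies at the upper edge of the span of the card's middle eight tenths. At 1.0 kcal/mol too low, the estimate's miss is smaller than the card's mean error of 1.6 kcal/mol. At the saddle point, for N2-C4 eight of ten of the card's reactions have 2.42 Å to 2.59 Å, the card estimates 2.49 Å, and the calculation gives 2.47 Å; for O7-C8 eight of ten of the card's reactions have 2.03 Å to 2.10 Å, the card estimates 2.06 Å, and the calculation gives 2.08 Å. Judged by how far the bond changes have come, the transition state is central.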